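Here is the board, and the forecaster's first thought starts from it: `C[CH:2](C)[CH2:3][CH3:1].O=[C:5]=[CH2:6]>>[CH2:1]=[CH2:3].C[CH:2](C)[C:5](=O)[CH3:6]`. The forecaster thought of one group transfer through a cyclic arrangement. It pictured C2, C3, C1, H1, C6 and C5 lying in a single ring of six atoms. Partner A is `[CH3:1][CH2:3][CH:2](C)C`, which bears C1, C2, C3 and H1, and partner B is `[CH2:6]=[C:5]=O`, which bears C5 and C6.

Let us read the drawing slowly. C2 carries two methyl groups, and C3 and C1 make up the ethyl arm. C5 is the carbonyl carbon of partner B, and C6 is its methylene end. C2-C3 and H1-C1 break, while C2-C5 and C6-H1 form. C3-C1 rises to a double bond and leaves as `C=C`. C6-C5 drops to a single bond in `CC(=O)C(C)C`.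

How hard should this be from the structures alone? The forecaster reasoned that nothing in partner A would activate the step. It argued that C2-C3 would be an ordinary saturated bond with no heteroatom or pi system to help. It judged that H1 would be an unactivated primary hydrogen. The forecaster expected partner B to help by accepting a nucleophile at C5 and a proton at C6. The forecaster thought that the branching at C2 would offer slight stabilization. The forecaster concluded that the barrier would be set by loosening two strong sigma bonds at once, and it guessed a figure for that barrier. It expected C2-C3 to be stretched past a normal single bond at the transition state. It expected C2-C5 to be still long there. To the forecaster, bond breaking and bond making would be comparably advanced, and it concluded that the transition state would be central.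

Now we leave the forecast and turn to the optimised structures. We begin with the breaking carbon-carbon bond, which starts with C2-C3 at 1.54 Å at the reactant end of the path. The saddle of the calculation has C2-C3 at 2.22 Å at the transition state. The forecast of 2.20 Å for C2-C3 is 0.02 Å shorter than the calculated value and counts as a hit.

The other carbon-carbon contact comes next. Its finished form has C2-C5 at 1.53 Å at the product end of the path. The computed structure has C2-C5 at 1.74 Å at the transition state, and the forecast of 2.30 Å for C2-C5 is 0.56 Å longer than the calculated value. For the travelling hydrogen we write down H1-C1 at 1.17 Å and C6-H1 at 1.89 Å.

How far has each bond come? We need a yardstick for that, and charges are IAO charges and bond orders are Wiberg bond orders in the IAO basis, at B3LYP-D3(BJ)/def2-SVP. Among the forming bonds, the bond order of C2-C5 at the transition state, 0.64, is larger than that of C6-H1, 0.15. Among the breaking bonds, the bond order of H1-C1 at the transition state, 0.74, is larger than that of C2-C3, 0.38. The two bonds between carbons that stay in place show C3-C1 with a bond order of 1.24 at the transition state and C6-C5 with a bond order of 1.39. On the carbon framework, C2-C5 has made 67% of its change in bond order, and C2-C3 has made 62% of its change in bond order. Around the hydrogen, H1-C1 has made 23% of its change in bond order, and C6-H1 has made 16% of its change in bond order. The four forming and breaking bonds have made 42% of their change in bond order on average. As to the overall look of the saddle, the blind forecast that the transition state would be central holds: the transition state is central.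

What does the sequence look like along the way? Along the path C2-C5 and C2-C3 change together, and along the path H1-C1 and C6-H1 change together. The motion over the top carries a single imaginary frequency of 699i cm-1. Of the stretching of the four forming and breaking bonds in the imaginary mode, C6-H1 makes up 39%, and of the stretching of the four forming and breaking bonds in the imaginary mode, C2-C3 makes up 32%.

Which way does charge run between the partners? We write the frontier levels on the board: the HOMO of partner A at -8.5 eV at B3LYP-D3(BJ)/def2-SVP and the LUMO of partner B at -1.1 eV at B3LYP-D3(BJ)/def2-SVP. The gap from the HOMO of partner B to the LUMO of partner A at B3LYP-D3(BJ)/def2-SVP, 8.1 eV, is larger than the gap from the HOMO of partner A to the LUMO of partner B at B3LYP-D3(BJ)/def2-SVP, 7.4 eV. On the charge itself, partner A has given up 0.30 e of charge at the transition state, and partner B has taken up 0.30 e of charge at the transition state.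

Now we can price the whole thing. What follows is electronic energy at ωB97M-V/def2-TZVP on geometries from B3LYP-D3(BJ)/def2-SVP in the gas phase wherever nothing else is named, with each barrier counted from the separated molecules. The overall step comes to a reaction energy of -0.3 kcal/mol in electronic energy between the separate, relaxed molecules of the two sides at ωB97M-V/def2-TZVP//B3LYP-D3(BJ)/def2-SVP in the gas phase. Bending the alkane into place costs 82.1 kcal/mol of electronic energy to distort partner A into its transition-state shape at B3LYP-D3(BJ)/def2-SVP in the gas phase. The other molecule pays 31.1 kcal/mol of electronic energy to distort partner B into its transition-state shape at B3LYP-D3(BJ)/def2-SVP in the gas phase. Once both are bent, the pair has an electronic interaction energy of -27.1 kcal/mol between the two distorted partners at the transition state at B3LYP-D3(BJ)/def2-SVP in the gas phase. The 82.1 kcal/mol of electronic energy to distort partner A, the 31.1 kcal/mol of electronic energy to distort partner B and the electronic interaction energy of -27.1 kcal/mol between them add up to the barrier of 86.1 kcal/mol in electronic energy above the separated molecules at B3LYP-D3(BJ)/def2-SVP in the gas phase. On our reference footing the climb comes out as a barrier in electronic energy above the separated molecules at ωB97M-V/def2-TZVP//B3LYP-D3(BJ)/def2-SVP in the gas phase that comes to 94.3 kcal/mol, and the blind forecast of 65.0 kcal/mol for the barrier in electronic energy above the separated molecules at ωB97M-V/def2-TZVP//B3LYP-D3(BJ)/def2-SVP in the gas phase lies 29.3 kcal/mol under the calculated value.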